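Which bonds have to be made and which broken, by their atom labels, in `Cl[C:6]([CH:3]=[CH2:5])=[CH2:8].CO[C:2]1=[CH:7]CCC1=O>>CO[C@@:2]12C(=O)CC[C@@H:7]1[CH2:8][C:6](Cl)=[CH:3][CH2:5]2`? The step drawn here, read from left to right, is a Diels-Alder reaction. Begin with the left side, where you have two molecules. The diene is an open chain of four carbons, C5, C3, C6 and C8, with the double bonds C5-C3 and C6-C8 at its two ends. The dienophile is a five-membered ring with a ketone group and one carbon-carbon double bond, C2-C7. What do you have on the right? One molecule, in which a new six-membered ring is fused to that five-membered ring, and C2 and C7 are the two fusion carbons, both drawn as stereocentres. Which bonds are new? C5-C2 forms, and C8-C7 forms, each joining an end of the diene to a carbon of the dienophile. And which are gone? The drawn double bonds of the left side: C5-C3 drops to a single bond, C6-C8 drops to a single bond, and C2-C7 drops to a single bond. Meanwhile C3-C6 rises to a double bond. What stands at the reacting atoms? C5 and C8 are methylene ends. The chlorine stands on C6, one of the diene's two inner carbons. The methoxy group stands on C2, the ring carbon next to the ketone carbon, and C7 bears one hydrogen. Energies, geometries and harmonic frequencies alike come from B3LYP-D3(BJ)/def2-SVP, gas phase; in this class two molecules become one; the two reaction energies told here are taken between the separate, relaxed molecules of the two sides, as the product side's energy less the reactant side's. The correction of this step is +4.7 kcal/mol: its reaction energy is -38.8 kcal/mol in electronic energy and -34.1 kcal/mol with zero-point energy. Zero-point energy is what vibrations hold even at absolute zero; where two molecules join, part of their translation and rotation turns into new vibrations, which add to the product side's zero-point energy. Class aside, over 22,029 computed steps in which two molecules become one, none larger than 28 non-hydrogen atoms, the median correction is +4.5 kcal/mol, four in five from +3.4 kcal/mol to +5.6 kcal/mol; for a similar step of a class not counted here: add 4.5 kcal/mol to its electronic reaction energy; margin 1.1 kcal/mol. That count is mostly of cycloadditions, though, and a whole class of any kind can lie outside its margin. The 4,083 steps counted for this class have their median correction at +5.1 kcal/mol, and four in five of the corrections lie between +3.6 kcal/mol and +5.6 kcal/mol; this step's own correction lies inside that range. With the class known, add 5.1 kcal/mol to a further step's electronic reaction energy to get the one with zero-point energy, with a margin of 1.5 kcal/mol (how far that range reaches from its median); the two margins come from how far the corrections scatter; the error of the level itself is in neither. Worked on this step, the rule by the count of molecules gives -34.3 kcal/mol; computed: -34.1 kcal/mol; 0.2 kcal/mol apart, inside the count's margin of 1.1 kcal/mol. The class's rule on this step: -38.8 kcal/mol plus 5.1 kcal/mol gives -33.7 kcal/mol, 0.4 kcal/mol from the computed -34.1 kcal/mol, inside the class's margin of 1.5 kcal/mol; on this step the rule by the count of molecules is the closer of the two.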